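Ketene plus alkyne, one group swapped. The drawing comes first: `C[C:4](C)=[C:2]=O.Cl[C:8]#[CH:7]>>C[C:4]1(C)[C:2](=O)[CH:7]=[C:8]1Cl`. On the ketene `C[C:4](C)=[C:2]=O`, C2 carries the oxygen and C4 carries two methyl groups. On the alkyne `[CH:7]#[C:8]Cl`, C7 carries a hydrogen and C8 carries the chlorine. The other member is drawn as `C[C:4](C)=[C:2]=O.C[Si](C)(C)[C:8]#[CH:7]>>C[Si](C)(C)[C:8]1=[CH:7][C:2](=O)[C:4]1(C)C`, with a trimethylsilyl group on C8 in the chlorine's place and everything else untouched. That puts the varied group directly on an atom that gains a bond. Two bonds form in this reaction: C4-C8 and C2-C7. C4-C2 drops to a single bond, and the triple bond C7-C8 ends up double in the product.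

The forecaster reasoned that C2 would bond to C7 and that C4-C8 would close only subsequently. That should leave positive character on C8, the carbon bearing the varied group. The forecaster expected the chlorine lone pairs to donate into that centre. It argued that the trimethylsilyl group would offer no such help. It also thought that the size of that group would tell against it beside C4. The forecaster concluded that the chloro member would have the lower barrier, and it guessed a figure for the gap.

What follows is electronic energy at ωB97M-V/def2-TZVP on geometries from B3LYP-D3(BJ)/def2-SVP in the gas phase wherever nothing else is named, with each barrier counted from the separated molecules. On the order of the pair: the blind forecast that the chloro member would have the lower barrier does not hold: the barrier in electronic energy above the separated molecules at ωB97M-V/def2-TZVP//B3LYP-D3(BJ)/def2-SVP in the gas phase for the trimethylsilyl member, 23.9 kcal/mol, is lower than that for the chloro member, 29.7 kcal/mol. The blind forecast of 3.0 kcal/mol for the gap by which the chloro member would lie below the other, both barriers taken in electronic energy above the separated molecules at ωB97M-V/def2-TZVP//B3LYP-D3(BJ)/def2-SVP in the gas phase, came out 8.8 kcal/mol too large. Side by side, the barrier in electronic energy above the separated molecules at ωB97M-V/def2-TZVP//B3LYP-D3(BJ)/def2-SVP in the gas phase of the chloro member lies 5.8 kcal/mol above that of the trimethylsilyl member.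

Now the transition states, bond by bond. The bond orders are of Wiberg's kind, in the IAO basis, at B3LYP-D3(BJ)/def2-SVP. C8 bears the varied group. The bond to ask about next is C4-C8. C4-C8 at the transition state of the chloro member, 2.97 Å, is longer than that bond at the transition state of the trimethylsilyl member, 2.83 Å. Then C2-C7, and how far the bonds have come overall. The two members are about the same in the C2-C7 distance, the mean share of their change in bond order that the two forming bonds have made and the synchronicity, all at the transition state.

Each member's own pair of bonds comes next. C4-C8 at the transition state of the chloro member, 2.97 Å, is longer than C2-C7, 1.73 Å, and C2-C7 is further along than C4-C8 at the transition state of the chloro member. With the silyl group on C8, C4-C8 at the transition state of the trimethylsilyl member, 2.83 Å, is longer than C2-C7, 1.76 Å, and at the transition state of the trimethylsilyl member, C4-C8 is less advanced than C2-C7. Then the place of the saddle point on the path: the transition state is early in both members.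

Where the step ends is the remaining thing to read. The reaction energy in electronic energy between the separate, relaxed molecules of the two sides at ωB97M-V/def2-TZVP//B3LYP-D3(BJ)/def2-SVP in the gas phase for the trimethylsilyl member, -36.6 kcal/mol, is higher than that for the chloro member, -53.2 kcal/mol. The level that made the geometries has its own barriers too: the barrier in electronic energy above the separated molecules at B3LYP-D3(BJ)/def2-SVP in the gas phase for the trimethylsilyl member, 16.9 kcal/mol, is lower than that for the chloro member, 21.0 kcal/mol.

Does the C4-C8 distance go along with the barrier here?

In this pair the lower barrier in electronic energy above the separated molecules at ωB97M-V/def2-TZVP//B3LYP-D3(BJ)/def2-SVP in the gas phase goes with the shorter C4-C8 distance at the transition state.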